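`[CH:9]#[N+:6][O-:1].CC[C:3]#[C:5]C(=O)OC`

Two bonds have to be made, C9-C3 and O1-C5, and two triple bonds, C9-N6 and C3-C5, have to give way, in this reaction: `[CH:9]#[N+:6][O-:1].CC[C:3]#[C:5]C(=O)OC>>CC[c:3]1[cH:9][n:6][o:1][c:5]1C(=O)OC`. The step drawn here, read from left to right, is a 1,3-dipolar cycloaddition of a nitrile oxide to an alkyne.

The nitrile oxide on the left is a chain of three heavy atoms, C9, N6 and O1. C9 carries one hydrogen and, beyond that, only its link to N6. That link, C9-N6, is drawn as a triple bond. N6 bears the formal positive charge, and O1, at the other end of the chain, bears the formal negative charge.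

The alkyne on the right is an open chain with its triple bond, C3-C5, inside the chain. C3 carries an ethyl group. C5 carries a methyl ester group, joined through the carbonyl carbon of the ester. Neither alkyne carbon carries a hydrogen.

The two ends of the three-atom chain, C9 and O1, meet the two alkyne carbons. The pairing as drawn is C9 with C3, the carbon with the ethyl group, and O1 with C5, the carbon with the ester group. N6 and O1 stay joined, and every atom of both reactants ends up in the one product.

That product is an isoxazole, a five-membered ring of O1, N6, C9, C3 and C5, closed by the new bonds C9-C3 and O1-C5. C9 keeps its hydrogen, C3 keeps the ethyl group, and C5 now bears O1 beside the ester group.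

On geometries from B3LYP-D3(BJ)/def2-SVP throughout: electronic energies in the gas phase, with barriers from the separated molecules. +4.5 kcal/mol: by so much this step's barrier moves from B3LYP-D3(BJ)/def2-SVP, 11.8 kcal/mol, to ωB97M-V/def2-TZVP, 16.3 kcal/mol. Eight of ten of the 107 steps of its class computed alike show a move between +3.4 kcal/mol and +6.1 kcal/mol, with a median of +4.4 kcal/mol: this step lies inside that span. For a next step of this class computed alike: add the class's median to the barrier at B3LYP-D3(BJ)/def2-SVP and allow for 1.7 kcal/mol: so near the sum came to the barrier at ωB97M-V/def2-TZVP in eight of ten or more of these steps. Held against this step: the sum, 16.2 kcal/mol, lies 0.1 kcal/mol from the barrier at ωB97M-V/def2-TZVP, 16.3 kcal/mol: inside the allowance.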